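Five atoms make up the ring in which the bonds change in `CC(C)/[CH:2]=[S+:6]/[O-:8].c1ccc(C[C:3]#[CH:9])nc1>>CC(C)[C@H:2]1[S:6][O:8][C:3](Cc2ccccn2)=[CH:9]1`: C2, S6 and O8 come from one molecule, C3 and C9 from the other. The first molecule is a thioaldehyde with an oxygen on its sulfur. C2 is double-bonded to S6, S6 carries a formal positive charge, and O8, attached to S6, carries a formal negative charge. C2 bears one hydrogen and an isopropyl group. The second molecule is an alkyne, with its triple bond between C3 and C9. C9 is the end of the chain and bears a hydrogen. C3 bears a methylene group, which links it to a pyridine ring at the carbon next to the ring nitrogen. Two bonds form as the molecules meet end to end: C2-C9 closes on one side and O8-C3 closes on the other. C2-S6 drops to a single bond, and C9-C3 drops to a double bond. The product holds a new ring of five atoms, with one sulfur and one oxygen bonded to each other. S6 and O8 are now formally uncharged, C2 is a saturated ring carbon with its configuration drawn, and C3 and C9 carry the ring double bond, with O8 on C3 and C2 on C9.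

We have computed 35 reactions of this reaction's class ourselves and counted them into a card (the numbers of one class's reactions, counted together); as drawn, each of them is a 1,3-dipolar cycloaddition of a sulfine (a thiocarbonyl oxide) to an alkyne; without exception they pair a thiocarbonyl S-oxide with a terminal alkyne; of each the card counts the path that bonds the substituted carbon of the alkyne to the oxygen end of the dipole. At ωB97M-V/def2-TZVP//B3LYP-D3(BJ)/def2-SVP in the gas phase, all energies are electronic; a barrier counts from the separated molecules. The card's barriers: median 20.0 kcal/mol; eight in ten from 18.5 kcal/mol to 23.1 kcal/mol. On its own members, one left out at a time, the card's estimate errs by 1.4 kcal/mol on the mean and stays within two kcal/mol for 66% of them. Made without this reaction, the estimate is 19.9 kcal/mol. Computed for this reaction itself, the barrier is 20.3 kcal/mol. That lies inside the span of the card's middle eight tenths. At 0.4 kcal/mol too low, the estimate's miss is smaller than the card's mean error of 1.4 kcal/mol. At the saddle point, C2-C9 spans 2.11 Å to 2.25 Å over the card's middle eight tenths, is estimated at 2.15 Å and calculated at 2.11 Å; O8-C3 spans 2.08 Å to 2.35 Å over the card's middle eight tenths, is estimated at 2.25 Å and calculated at 2.37 Å.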